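The question is what the two molecules of the step `Cc1ccc([C:4](=[O:2])[SiH3:8])cc1>>Cc1ccc([C:4][O:2][SiH3:8])cc1` are, and which bonds between the labelled atoms are new or gone. On the left, in `Cc1ccc([C:4](=[O:2])[SiH3:8])cc1`, C4 bears three partners: the oxygen O2 through a double bond, the silyl group through Si8, which also carries three hydrogens, and a benzene ring with a methyl group para to C4. The step drawn here, read from left to right, is a 1,2-shift of silicon from carbon to oxygen in an acylsilane. The reactant is the acylsilane itself, with silicon attached directly to the carbonyl carbon, and O2 is a terminal oxygen bound to C4 alone. The product, `Cc1ccc([C:4][O:2][SiH3:8])cc1`, is a siloxycarbene. In this molecule O2 is a bridging oxygen with two neighbours, C4 and Si8. C4 has two neighbours as well, O2 and the ring, and it is drawn with no hydrogen and no formal charge, which makes it the carbene centre. Si8-O2 is the new bond. Si8-C4 breaks, as Si8 passes to the oxygen. C4-O2 drops to a single bond. Only the level of the energy changes: the geometries are those of B3LYP-D3(BJ)/def2-SVP; by reaction energy is meant the difference between the reactant and the product, each at its lowest located minimum; all energies are electronic energies in the gas phase. From B3LYP-D3(BJ)/def2-SVP to B3LYP-D3(BJ)/def2-TZVP this step's reaction energy goes from 32.7 kcal/mol to 28.8 kcal/mol, a shift of -3.9 kcal/mol. Within the class, over 105 counted steps, the median shift is -3.7 kcal/mol, with eight of ten between -4.2 kcal/mol and -3.3 kcal/mol; this step, one of those counted, lies inside that span. Given a further step of the class, the class's rule gives its reaction energy at B3LYP-D3(BJ)/def2-TZVP as the one at B3LYP-D3(BJ)/def2-SVP less 3.7 kcal/mol, give or take 0.5 kcal/mol, as far as that span reaches from the median; the margin is on the shift between the two levels alone, not on how accurate either level is. Worked on this step, 32.7 kcal/mol less 3.7 kcal/mol makes 29.0 kcal/mol; the calculation at B3LYP-D3(BJ)/def2-TZVP has 28.8 kcal/mol, 0.2 kcal/mol away, inside the margin.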